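`COC(C[C@@:4](C)([CH3:1])[S@@:9](C)=[O:3])OC`

Start with the carbon that carries the sulfur. C4 has no hydrogen on it: it holds two methyl groups, one of which is C1, a methylene that leads on to a dimethyl acetal, and S9. S9 is the sulfoxide sulfur, with its own methyl group and O3 double-bonded to it as drawn. H1 is one of the three hydrogens on C1. The two methoxy groups sit on the acetal carbon, one methylene away from C4, and none of their bonds changes in the drawing.

The whole change as drawn is `COC(C[C@@:4](C)([CH3:1])[S@@:9](C)=[O:3])OC>>COC(C[C:4](C)=[CH2:1])OC.C[S:9][OH:3]`. The step drawn here, read from left to right, is a sulfoxide syn elimination.

Read the two sides against each other. H1 starts on C1 and ends on O3, so H1-O3 forms and H1-C1 breaks. C4-S9 breaks as well, which makes one bond that forms and two that break. C1-C4 rises to a double bond, and the carbon skeleton comes away as the alkene `C=C(C)CC(OC)OC`. S9 leaves with its methyl group and O3, S9-O3 drops to a single bond, and the small fragment is `CSO`. What the drawing leaves open is the timing and the cost.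

By bond order is meant the Wiberg bond order in the IAO basis. The setting, unless another is named: electronic energy, B3LYP-D3(BJ)/def2-SVP, the gas phase, with a barrier measured from the minimum at the reactant end of the path. The path has a single stage.

The bonds to watch on the path are H1-O3, H1-C1 and C4-S9. Once 1% of the stretch of the path in which the bonds change lies behind, the electronic energy at B3LYP-D3(BJ)/def2-SVP in the gas phase has come to 6.0 kcal/mol above the minimum at the reactant end of the path; H1-O3 measures 2.04 Å (bond order 0.05), H1-C1 measures 1.11 Å (0.91), C4-S9 measures 2.00 Å (0.74).

Look again at H1-O3 and C4-S9. Once 50% of that stretch lies behind, the energy has come to 18.4 kcal/mol; H1-O3 measures 1.57 Å (bond order 0.18), H1-C1 measures 1.15 Å (0.74), C4-S9 measures 2.44 Å (0.50).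

Where does the transition state lie? The transition state comes at 61% of the stretch of the path in which the bonds change. The calculation puts the climb to it at a 21.4 kcal/mol barrier at B3LYP-D3(BJ)/def2-SVP in the gas phase, in electronic energy, above the minimum at the reactant end of the path. Beside that stands a 33.7 kcal/mol barrier at ωB97M-V/def2-TZVP//B3LYP-D3(BJ)/def2-SVP in the gas phase, in electronic energy, above the minimum at the reactant end of the path.

How far have the forming and breaking bonds come there? Early or late is judged here by the bond orders: on average the three forming and breaking bonds have come 51% of their way at the transition state (early under 40%, late over 60%), which makes it central; the place on the way, in per cent of the stretch, is a second measure.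

Do H1-C1 and H1-O3 change together or one after the other? Along the path H1-C1 and H1-O3 change together. And which of the two has come further at the transition state? H1-C1 and H1-O3 are about equally far along at the transition state. At what point of the stretch does C4-S9 reach the middle of its change? C4-S9 reaches half of its change at 58% of the stretch of the path in which the bonds change.

The point at 50% of the stretch of the path in which the bonds change is not the path's end: its energy stands 16.3 kcal/mol above the minimum at the product end of the path. The step comes with a reaction energy of 2.1 kcal/mol at B3LYP-D3(BJ)/def2-SVP in the gas phase, in electronic energy, between the minima at the two ends of the path. A basis as small as def2-SVP describes oxidised sulfur poorly. B3LYP-D3(BJ)/def2-SVP puts this step's reaction energy too low: on the same geometries ωB97M-V/def2-TZVP gives +10.6 kcal/mol.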